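`C=[C:9]1[O:7][C:5](=O)[C@:2]1(C)C(F)F>>C=[C:9]=[O:7].C[C:2](C(F)F)=[C:5]=O`

`C=[C:9]1[O:7][C:5](=O)[C@:2]1(C)c1ccccn1>>C=[C:9]=[O:7].C[C:2](c1ccccn1)=[C:5]=O`

The pair shown is made of two reactions of a single class: from left to right as drawn, a [2+2] cycloreversion of a 4-alkylidene beta-lactone to two ketenes each time.

The single change sits on C2: the difluoromethyl member has a difluoromethyl group there, the 2-pyridyl member a 2-pyridyl ring. On the left-hand side of each reaction stands one molecule, and its core is a four-membered ring. Reading round that ring gives C2, C5, O7 and C9, with C9 bonded to C2 again to close it. C5 is the carbonyl carbon, C9 has an exocyclic methylene on it, and C2 has a methyl group and the changed group on it. On the right-hand side stand two molecules, both ketenes. One is the plain ketene, made up of the methylene carbon, C9 and O7. The other is built on C2 and C5, with the carbonyl oxygen at its end. C2-C9 breaks and C5-O7 breaks, so the ring is gone. C2-C5 rises to a double bond, and O7-C9 rises to a double bond. The changed group is bonded directly to C2 on both sides, an atom whose bonds change. On the left it stands next to C5 and C9, on the right next to C5, and that ketene has it at C2 beside the methyl group.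

A reaction energy is, for both members, the difference between the separate, relaxed molecules of the two sides, left-hand side subtracted from right-hand side; a difference of 1.0 kcal/mol or less is too close to call; above that, the lower reaction energy is the more negative or less positive one; the structures of reactants and products were optimised once, at B3LYP-D3(BJ)/def2-SVP, and their harmonic frequencies come from that level too; only the kind of energy changes; level and medium stay B3LYP-D3(BJ)/def2-SVP and the gas phase; in the free energies the temperature is 298.15 K and each molecule is an ideal gas at 1 atm; both reactions split one molecule into two; the entropy gained with the new free motion enters only the free energy, with a minus sign.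

The reaction energies in electronic energy are 29.0 kcal/mol (the difluoromethyl member) and 24.7 kcal/mol (the 2-pyridyl member); the difference comes to 4.3 kcal/mol, and the lower value belongs to the 2-pyridyl member.

Taken in free energy, the reaction energy is 11.4 kcal/mol in the difluoromethyl member's case and 7.8 kcal/mol in the 2-pyridyl member's; the difference comes to 3.6 kcal/mol, and the lower value belongs to the 2-pyridyl member.

Run the 2-pyridyl member's reaction forwards and the difluoromethyl member's backwards, on paper: the energy of that exchange is the 2-pyridyl member's reaction energy less the difluoromethyl member's.

The step from electronic energy to free energy changes the reaction energy of the difluoromethyl member by -17.6 kcal/mol and that of the 2-pyridyl member by -16.9 kcal/mol; with its sign, the difference is -4.3 kcal/mol before and -3.6 kcal/mol after the change, 0.7 kcal/mol apart.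

From 40 reactions of this class 39 pairs were formed and counted: the median shift of a reaction energy is 17.1 kcal/mol in size, the median change of a difference 0.3 kcal/mol; eight in ten differences change by 0.8 kcal/mol or less; a lower member can be named in electronic energy in 33 pairs: in free energy the same member is lower in 31, the other in none, and the call is too close in 2; this pair was itself counted.

For one more pair from the class, take the difference as it stands in electronic energy and use that value in free energy: eight pairs out of ten stay within 0.8 kcal/mol; in 31 of the 33 ranked pairs the lower member stays the same; one reaction energy alone shifts by 17.1 kcal/mol in the median, at least double the 0.3 kcal/mol of a difference; whether the harmonic treatment is right in itself, these counts do not say.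

The rule, applied to this pair, misses by 0.7 kcal/mol, within the 0.8 kcal/mol allowed; the ranking is the same both times: the 2-pyridyl member lies lower in electronic energy and in free energy.

How often such an estimate holds was counted on some computed cases of the class; for further cases it may hold less often.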